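Two bonds have to be made in `Clc1cccc([N:1]=[N+:4]=[N-:9])c1.C1CC1[C:8]#[CH:5]>>Clc1cccc(-[n:1]2[n:4][n:9][cH:5][c:8]2C2CC2)c1`: N1-C8 and N9-C5, and the drawing marks none as broken. The azide `[N-:9]=[N+:4]=[N:1]c1cccc(Cl)c1` has a chain of three nitrogen atoms, N1, N4 and N9, and N1 is the one bonded to the chlorine-bearing benzene ring. N4 carries the formal positive charge and N9 the formal negative charge. N1 and N9 are the two ends of the chain, and each of them has to gain a bond to carbon. The alkyne `[CH:5]#[C:8]C1CC1` offers two carbon atoms joined by a triple bond: C5 carries the hydrogen and C8 carries the cyclopropyl group. In the drawn pairing, N1 goes to the substituted carbon C8 and N9 goes to the terminal carbon C5.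

The product `Clc1cccc(-[n:1]2[n:4][n:9][cH:5][c:8]2C2CC2)c1` holds a five-membered ring of three nitrogen atoms and two carbon atoms. In that ring the chlorophenyl group stands on N1 and the cyclopropyl group on C8, and these are neighbouring ring atoms. N4 sits between N1 and N9, and C5 keeps its hydrogen.

The step drawn here, read from left to right, is a 1,3-dipolar cycloaddition of an azide to an alkyne.

The drawing leaves open how high the step climbs and where on the path its transition state stands. Energies and bond orders now have to come in. Unless something else is named, barriers are counted from the complex of the two partners and given in electronic energy, in the gas phase, at B3LYP-D3(BJ)/def2-SVP. The bond orders are of Wiberg's kind, in the IAO basis and the charges are IAO charges.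

The pairs to watch along the path are N1 with C8 and N9 with C5, and the point at 1% of the stretch of the path in which the bonds change has an electronic energy at B3LYP-D3(BJ)/def2-SVP in the gas phase of 13.7 kcal/mol above the complex of the two partners, with 2.54 Å for N1-C8 (bond order 0.06), 2.46 Å for N9-C5 (0.08).

Where does the transition state lie? The transition state lies at 28% of the stretch of the path in which the bonds change.

How far have the two forming bonds come there? At the transition state the two forming bonds stand, on average, at 22% of their change in bond order; under 40% counts as early and over 60% as late, so it is early; the per cent of the stretch measures something else, the place on the way.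

How high is the barrier? The calculation gives a 20.3 kcal/mol barrier above the complex of the two partners, in electronic energy at B3LYP-D3(BJ)/def2-SVP in the gas phase. Beside it stands a 25.0 kcal/mol barrier above the complex of the two partners, in electronic energy at ωB97M-V/def2-TZVP//B3LYP-D3(BJ)/def2-SVP in the gas phase.

The path runs in one stage.

Then N1-C8 and N9-C5 are the bonds to read again: the point at 98% of the stretch of the path in which the bonds change has an electronic energy at B3LYP-D3(BJ)/def2-SVP in the gas phase of 47.4 kcal/mol below the complex of the two partners, with 1.48 Å for N1-C8 (bond order 1.13), 1.38 Å for N9-C5 (1.29).

Next, from the point at 98% of that stretch the energy has 15.2 kcal/mol yet to fall to the minimum at the product end of the path. Computed for the whole path, the step has a -62.6 kcal/mol reaction energy between the minima at the two ends of the path, in electronic energy at B3LYP-D3(BJ)/def2-SVP in the gas phase.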